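The forecaster could see the drawn structures, the list of bonds that change, and the method that was to be applied; it saw no energy, no length and no bond order from the calculation. The reactant is `[H]/N=C(\N=C(\C)N)N(C)N`, with labels `[H]/N=[C:9](N(C)N)\[N:2]=[C:3](\C)[NH2:4]`. In it C9 is bonded to an imino nitrogen, to a nitrogen that bears a methyl and an amino group, and to N2. N2 is doubly bonded to C3, and C3 bears a methyl group and the amino nitrogen N4. The products are `[H]/N=[C:9](\[NH2:4])N(C)N` and `C[C:3]#[N:2]`. To get from one side to the other, C9-N4 forms, C9-N2 breaks and C3-N4 breaks, while N2 and C3 leave as the two ends of a triple bond. The reacting atoms C9, N2, C3 and N4 make a ring of four atoms at the transition state.

From these structures the forecaster reasoned that N4 would swing over to C9 as a nucleophile and give its lone pair to an electrophilic carbon. It thought that the imino nitrogen on C9 could take up electron density as the old bond to N2 weakened. The methyl group on C3 was expected to help the developing nitrile slightly. Against this the forecaster argued that overlap in a four-membered cyclic transition state should be poor, and that a robust bond of the amidine would have to be given up while the new one was still incomplete. The barrier was therefore expected to lie beyond the reach of room temperature, though it should remain attainable under forcing conditions. For the geometry, the forecaster reasoned that N4 would engage C9 before the old bond was released, so that the forming bond should be the shorter of the two contacts at C9. Making and breaking were expected to be alike in progress, and the transition state should then sit in the middle of the path.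

The geometry of the saddle point comes next. It is characterised by a single imaginary frequency of 515i cm-1, and the path has a single stage. For the new bond the optimised structure has a C9-N4 distance of 1.72 Å at the transition state, against a C9-N4 distance of 1.38 Å at the product end of the path. On this length, the blind forecast of 1.75 Å for C9-N4 at the transition state was 0.03 Å too long, which counts as a hit. The bond from C9 to the departing nitrogen starts with a C9-N2 distance of 1.41 Å at the reactant end of the path, and the saddle point shows a C9-N2 distance of 2.04 Å at the transition state. The forecast of 1.85 Å for C9-N2 was 0.19 Å too short. The third bond, C3-N4, goes from a C3-N4 distance of 1.37 Å at the reactant end of the path to a C3-N4 distance of 1.53 Å at the transition state.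

How far has each bond come in electronic terms? A convention is needed here: the charges are IAO charges and the bond orders are of Wiberg's kind, in the IAO basis, at B3LYP-D3(BJ)/def2-SVP. By this count C9-N4 stands at 53% of its change in bond order at the transition state, and C9-N2 stands at 66% of its change in bond order. For the remaining bond, C3-N4 stands at 33% of its change in bond order. The nitrile end is described by C3-N2 with a bond order of 2.06. Over the set, on average the three forming and breaking bonds stand at 51% of their change in bond order. As to where the saddle point lies, the blind forecast that the transition state would be central holds: the saddle point is central.

The energies remain, and for them the level is ωB97M-V/def2-TZVP//B3LYP-D3(BJ)/def2-SVP in the gas phase and the energies are given in electronic energy, unless something else is named; a barrier is counted from the minimum at the reactant end of the path. The two ends of the path are separated by a 6.2 kcal/mol reaction energy in electronic energy between the minima at the two ends of the path at ωB97M-V/def2-TZVP//B3LYP-D3(BJ)/def2-SVP in the gas phase. The climb to the four-membered ring comes out as a 77.8 kcal/mol barrier in electronic energy above the minimum at the reactant end of the path at ωB97M-V/def2-TZVP//B3LYP-D3(BJ)/def2-SVP in the gas phase. Set against this value, the blind forecast of 42.0 kcal/mol for the barrier in electronic energy above the minimum at the reactant end of the path at ωB97M-V/def2-TZVP//B3LYP-D3(BJ)/def2-SVP in the gas phase was 35.8 kcal/mol too low.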